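`[c:4]1([CH3:3])[c:5]([c:6](C)on1)-[c:2]1[s:7]c(c([c:1]1CC(C)(C)C)C(=O)c1ccc(cc1)Cl)N` is compound P. From the tert-butyl end, the chain enters a thiophene ring at C1. The next ring carbon holds a chlorobenzoyl group, and the carbon after that holds an amino group beside S7. The walk ends at C2, where the bond C5-C2 leaves the thiophene for an isoxazole ring. The source of energies and coordinates is OrbMol v2 (a neural network potential). Next to the axis of compound P, C4 bears a methyl group, C6 bears a methyl group, C1 bears a methylene carbon and S7 is bare. The step, each time, is the passage of two linked aromatic rings through one plane.

`n1n[nH]nc1-c1c(cccc1)-c1ccc(cc1)Cn1[c:11](C#N)[c:9]([n:10]c1CCC)-[n:14]1[c:13](C)cc[c:12]1[CH3:8]` is compound Q. At one end lies a tetrazole ring, attached to a benzene ring, which joins a second benzene ring. A methylene link runs from there to a nitrogen of an imidazole ring, and the ring carbon between the two nitrogens holds a propyl chain. From that nitrogen the path goes through C11 to C9, where the bond N14-C9 leaves the imidazole for a pyrrole ring. Next to the axis of compound Q, C11 bears a cyano group, N10 is bare, C12 bears a methyl group and C13 bears a methyl group.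

`c1c(Br)[c:15]([c:20](-[c:17]2[n:18](nc(-c3c(Cl)cccc3F)[n:16]2)C)[s:19]1)[CH3:21]` is compound R. A benzene ring with a fluorine and a chlorine on either side of its point of attachment starts the walk. It is bonded to a carbon of a triazole ring, and that carbon leads through N16 to C17, where the bond C20-C17 leaves the triazole for a thiophene ring that also holds a bromine. Of the four atoms beside the axis of compound R, S19 is bare, C15 bears a methyl group, N16 is bare and N18 bears a methyl group.

How do the barriers to these three rotations rank? Values are gas-phase electronic energy, counted from the starting form. The first rotation passes through a saddle point 13.6 kcal/mol above the start for compound P. Each barrier comes from one starting conformer only. At the top C4 of compound P faces S7 and C6 faces C1. The twist of one ring against the other of compound P is about 65° at the outset, 11° at the top and about 60° at the finish. At the top, where C4 of compound P meets S7, H3···S7 is down to 2.71 Å. End minus start of compound P is 0.2 kcal/mol, too little to call one the lower. The potential was built to copy ωB97M-V in def2-TZVPD. In the second rotation, the pyrrole ring turns on the imidazole ring and meets a 7.5 kcal/mol barrier for compound Q. Going through the plane brings C12 of compound Q past N10 and C13 past C11. At the top the twist about N14-C9 of compound Q comes to 0°; it is about 60° at the outset and about 60° at the finish. Where C12 of compound Q passes N10, the nearest approach is H8···N10 at 2.54 Å. The end of compound Q lies at 0.1 kcal/mol against the start, which counts as level. Each molecule has a single located saddle point here, and more may exist. In the third rotation, the thiophene ring turns on the triazole ring and makes a climb of 1.5 kcal/mol to the saddle point for compound R. In the flat form of compound R C15 lines up with N16, and S19 with N18. At the outset the angle between the two ring planes of compound R is about 50°, at the top 3°, at the finish about 50°. At the top, where C15 of compound R meets N16, H21···N16 is down to 2.64 Å. The end of compound R lies at 0.4 kcal/mol against the start, which counts as level. Ranked by rising barrier: compound R, compound Q, compound P. Compound P joins a thiophene to an isoxazole, compound Q an imidazole to a pyrrole and compound R a triazole to a thiophene. These are different molecules, so a gap in barrier need not come from the axis alone.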